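In `O=[C:1]=[CH:7]F.C[Si](C)(C)OC[CH:5]=[O:8]>>C[Si](C)(C)OC[C@H:5]1[C@@H:7](F)[C:1](=O)[O:8]1`, C7 of the ketene carries a fluorine atom and a hydrogen atom, and C5 of the aldehyde carries a hydrogen atom and a methylene group. As drawn, from left to right, this step is a [2+2] cycloaddition of a ketene with a carbonyl compound to a beta-lactone. The ketene partner is fluoroketene, `O=[C:1]=[CH:7]F`, in which C7 is doubly bonded to C1 and C1 is doubly bonded to an oxygen atom. The other partner, `C[Si](C)(C)OC[CH:5]=[O:8]`, is an aldehyde whose carbonyl group joins C5 to O8. Its methylene group is bonded to an oxygen atom, and that oxygen is bonded to a silicon atom with three methyl groups, which makes this molecule a trimethylsilyl ether as well. The product, `C[Si](C)(C)OC[C@@H:5]1[O:8][C:1](=O)[C@@H:7]1F`, contains a four-membered ring with one oxygen atom in it. The members of that ring are O8, C1, C7 and C5. On the product side, C7-C5 is a new bond and C1-O8 is a new bond. C7-C1 drops to a single bond, and C5-O8 drops to a single bond. C1 is the carbonyl carbon of the lactone. The fluorine atom and the methylene side chain stand on neighbouring ring atoms, and the drawing fixes a configuration at both C5 and C7. All energies are electronic energies in the gas phase; by reaction energy is meant the difference between the separate, relaxed molecules of the two sides; both levels are run on one set of geometries, from B3LYP-D3(BJ)/def2-SVP. This step's reaction energy is -45.2 kcal/mol at M06-2X/def2-TZVP and -46.4 kcal/mol at ωB97M-V/def2-TZVP; that is a shift of -1.2 kcal/mol. Within the class, over 383 counted steps, the same change of level shifts the reaction energy by -1.7 kcal/mol in the median, by -2.2 kcal/mol to -1.2 kcal/mol in eight of ten; among those counted, this step lies at the upper end of that span. As to a further step of the class, its reaction energy at M06-2X/def2-TZVP less 1.7 kcal/mol stands for the one at ωB97M-V/def2-TZVP, usually to within 0.5 kcal/mol (how far the span above reaches from its median); the margin tells how well the one level can stand in for the other in this class, not how accurate either is. Applied to this step, the rule turns -45.2 kcal/mol into -46.9 kcal/mol (less 1.7 kcal/mol); the value computed at ωB97M-V/def2-TZVP is -46.4 kcal/mol, 0.5 kcal/mol away, inside the margin.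

How often such an estimate holds was counted on some computed cases of the class; for further cases it may hold less often.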